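A: Take this step: `CC1(C)C[C:4](=[O:2])c2ccc(OCCNC3CCCC3)cc2O1.[RuH:6]<-1<-2<-3<-4<-5<-6([N](CC[NH2:5]1)S(=O)(=O)c1ccc(C)cc1)<-[cH]1[cH]6[c]2(C(C)C)[cH]5[cH]3[c]14C>>CC1(C)C[C@@H:4]([OH:2])c2ccc(OCCNC3CCCC3)cc2O1.[Ru:6]<-1<-2<-3<-4<-56([N](S(=O)(c7ccc(C)cc7)=O)CC[NH:5]6)<-[c]6([cH]5[cH]4[c]1([cH]2[cH]36)C(C)C)C`. In the drawing C4-H6 and O2-H5 form, and Ru6-H6 and N5-H5 break.

B: What happens here is a transfer of two hydrogens, one from ruthenium and one from nitrogen, to a carbonyl group.

A: What does the metal carry, and who is the partner?

B: In the starting complex Ru6 holds cymene and a tosylated ethylenediamine. The hydride H6 sits on Ru6, and H5 sits on N5, the amine nitrogen of the diamine. The partner is a chromanone with its carbonyl at C4, and an ether chain on its aromatic ring ends in a cyclopentylamine group. The two drawn molecules form a single complex at the start and at the end.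

A: Where do the structures and energies come from?

B: The energies and geometries are those of OrbMol v2, a neural network potential.

A: And what did the forecast rest on?

B: The forecaster saw the structures, the type of step, the method and a remark on the start, but no number. It reasoned that the hydride H6 on Ru6 was the key donor and that H5 on N5 held O2 through a hydrogen bond before anything moved. The forecaster expected a concerted but uneven transfer, with H6 reaching C4 first and H5 following late as O2 gained negative charge, and it held it important for the gas phase that no charged fragments separated. It judged the carbonyl a poor acceptor, conjugated with an aryl ring whose ortho and para oxygen substituents pushed in electron density, with some added bulk from the ring carbon bearing the gem-dimethyl group. The forecaster counted a weak attractive contact between the edge of the aryl ring and the cymene as a partial offset to that penalty, and it set the flexible amine side chain aside as a spectator. It reasoned that the step ran slightly uphill, as the metal became an unsaturated amido species and the ketone lost its conjugation, while donation from the amido nitrogen and a hydrogen bond from the new hydroxyl won much of that cost back. For the saddle point the forecaster pictured Ru6-H6 only modestly stretched and C4-H6 still long.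

A: Then to the calculation.

B: OrbMol v2 approximates ωB97M-V/def2-TZVPD; a small network trained at that level on similar steps corrected its electronic energies.

A: What does the path cost?

B: The scale is gas-phase electronic energy, from the starting minimum. The path demands a climb of 24.3 kcal/mol to the saddle point. The barrier is counted from one conformer and arrangement of the partners, and a lower one may exist. On the barrier the forecaster gave 11.0 kcal/mol, which is 13.3 kcal/mol too low.

A: And the far end of the path?

B: Counted from the start, the final form is 14.4 kcal/mol higher, and the profile leaves a barrier of 9.9 kcal/mol for the way back. The forecast of 4.0 kcal/mol for the end minus the start was 10.4 kcal/mol too low. Zero-point energy is not part of the electronic energies, while a hydrogen moves in this step.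

A: What does the saddle point look like?

B: The hydride still bridges metal and carbon at the saddle point, nearer to carbon, while the proton is on the move. C4-H6 is 1.23 Å at the saddle point, and at the saddle point Ru6-H6 comes to 1.89 Å. The forecast of 1.50 Å for C4-H6 in the transition state turned out 0.27 Å too long. For Ru6-H6 in the transition structure the guess was 1.74 Å, 0.15 Å too short. O2-H5 is 1.28 Å at the saddle point, and N5-H5 measures 1.21 Å in the transition structure.

A: And the atoms around the moving hydrogens?

B: At the saddle point O2-C4 is 1.33 Å, and Ru6-N5 is 2.09 Å at the saddle. At the transition state the angle Ru6-H6-C4 comes to 154°, and the angle N5-H5-O2 measures 168° at the saddle point. In the arrangement computed, the aromatic ring on C4 faces the ring ligand of Ru6.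

A: Does the path stop anywhere on its way?

B: A stop on the way, at an ion pair in which only the hydride has moved, is not ruled out by this method, and it would mean a second saddle point.

A: What about distances in the end points?

B: No bond lengths are given for the start and the end, as too few were checked.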